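In `CC[n:7]1[n:3][c:6](C(OC)OC)[o:8][c:1]1=O>>CC[N-:7][N+:3]#[C:6]C(OC)OC.O=[C:1]=[O:8]` the bonds that have to break are C6-O8 and N7-C1, and no new bond joins two atoms that were apart. The step drawn here, read from left to right, is a loss of carbon dioxide from a 1,3,4-oxadiazol-2(3H)-one to a nitrile imine. The reactant is a five-membered ring of N7, N3, C6, O8 and C1. N7 carries an ethyl group and is bonded to N3 and C1. N3 is joined to C6 by a double bond as drawn. C6 carries one substituent, a carbon with two methoxy groups and one hydrogen, and its other ring neighbour is O8. C1 lies between O8 and N7 and bears an exocyclic carbonyl oxygen. Cleaving the two ring bonds opens the ring into two molecules. C1-O8 rises to a double bond, and C1 with its two oxygens departs as carbon dioxide. In the open-chain product C6-N3 is drawn as a triple bond, N3 bears a positive formal charge and N7 a negative one.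

Electronic energies in the gas phase, barriers from the reactant at its lowest located minimum; both levels on geometries from B3LYP-D3(BJ)/def2-SVP. From B3LYP-D3(BJ)/def2-SVP to B3LYP-D3(BJ)/def2-TZVP this step's barrier goes from 55.9 kcal/mol to 53.1 kcal/mol: by -2.8 kcal/mol. Of its class 92 steps are computed alike: for them that move has a median of -2.8 kcal/mol, and eight of ten lie between -3.2 kcal/mol and -2.5 kcal/mol: this step lies inside that span. For a next step of this class computed alike, add the class's median to its barrier at B3LYP-D3(BJ)/def2-SVP and allow 0.4 kcal/mol either way for the barrier at B3LYP-D3(BJ)/def2-TZVP: of the steps counted, eight of ten or more bear that out. Two distances for this step: 2.8 kcal/mol between its barriers at B3LYP-D3(BJ)/def2-SVP and at B3LYP-D3(BJ)/def2-TZVP as they stand, 0.0 kcal/mol once the median is added (53.1 kcal/mol): the latter is within the allowance. This step is one of the 92 steps counted. With the geometries unchanged, a better level, ωB97M-V/def2-TZVP, gives this step a barrier of 61.6 kcal/mol.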